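`C[C:3]#[N+:9][S-:4].CO[C:2]1=[CH:7]CCC1=O>>CO[C@@:2]12C(=O)CC[C@@H:7]1[C:3](C)=[N:9][S:4]2`

`[CH:3]#[N+:9][S-:4].CO[C:2]1=[CH:7]CCC1=O>>CO[C@:2]12C(=O)CC[C@H:7]1[CH:3]=[N:9][S:4]2`

The pair shown is made of two reactions of a single class: from left to right as drawn, a 1,3-dipolar cycloaddition of a nitrile sulfide to an alkene each time.

One change separates the two structures: the group on C3 is methyl in the methyl member and hydrogen in the hydrogen member. Now the left-hand side, for both members. The nitrile sulfide is a chain of C3, N9 and S4, with C3 triple-bonded to N9, a formal plus charge on N9 and a formal minus charge on S4. Its partner is the same molecule in each reaction: a five-membered carbon ring with a ketone carbonyl. In that ring the double bond joins C2, which carries the methoxy group and is bonded to the carbonyl carbon, to C7, which carries one hydrogen. Right-hand side: one neutral molecule, two five-membered rings sharing one bond. New bonds: C3-C7 and S4-C2, which close the ring C2, C7, C3, N9, S4. Nothing is broken outright. C7-C2 drops to a single bond, and C3-N9, triple on the left, is double on the right. The formal charges are gone. Note for later: the changed group sits directly on C3 on both sides, so on an atom whose bonds change. On the left it is at the carbon end of the triple bond; on the right it is on the ring carbon bonded to C7 and N9.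

Both reaction energies are defined alike: the difference between the separate, relaxed molecules of the two sides, with the left-hand side subtracted; lower means more negative or less positive, and a lower member is named only where the two differ by more than 1.0 kcal/mol; structures are not part of the comparison: reactants and products are the gas-phase ones in both media; only the medium changes; the reaction energies stay electronic and at B3LYP-D3(BJ)/def2-SVP.

The reaction energies in the gas phase are -38.2 kcal/mol (the methyl member) and -40.6 kcal/mol (the hydrogen member): the hydrogen member is lower in reaction energy by 2.4 kcal/mol.

Taken in a conductor-like polarizable continuum model of toluene, the reaction energy is -35.0 kcal/mol in the methyl member's case and -38.1 kcal/mol in the hydrogen member's: the hydrogen member is lower in reaction energy by 3.1 kcal/mol.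

The hydrogen member's reaction energy less the methyl member's equals the energy of an exchange on paper, in which the hydrogen member's reaction runs forwards and the methyl member's backwards.

Putting the conductor-like model of toluene in place of the gas phase shifts the methyl member's reaction energy by +3.2 kcal/mol and the hydrogen member's by +2.5 kcal/mol; that takes the difference from -2.4 kcal/mol to -3.1 kcal/mol: a change of 0.7 kcal/mol.

In this class, where 1,131 pairs of 621 reactions are counted, signs aside, the median is 1.4 kcal/mol for a reaction energy's shift and 0.4 kcal/mol for a difference's change, and 0.8 kcal/mol bounds the change in eight pairs out of ten; 879 pairs can be ranked in the gas phase, and in the conductor-like model of toluene the ranking is unchanged in 854, reversed in 1 and lost, as too close, in 24; this pair is part of that count.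

Looking ahead to the next pair of this class, no correction is applied: the difference in the gas phase is taken over in the conductor-like model of toluene, and eight times out of ten that misses by 0.8 kcal/mol or less; the lower member stays the lower in 854 of 879 pairs that can be ranked; the 0.4 kcal/mol of a difference compares with 1.4 kcal/mol for a reaction energy on its own: at least double; the 0.8 kcal/mol reflects how the differences scatter, not how accurate the continuum model is.

For this pair the rule is off by 0.7 kcal/mol, a miss within the 0.8 kcal/mol that covers eight pairs in ten; the hydrogen member stays the lower member, in the gas phase and in the conductor-like model of toluene.

How often such an estimate holds was counted on some computed cases of the class; for further cases it may hold less often.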